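`CCCC[C:5](CCC(N)=[O:1])=[O:4].[RuH:7]<-1<-2<-3<-4<-56(<-[NH2:8]CC[N]6S(=O)(c6ccc(C)cc6)=O)<-[c]6(C)[cH]5[c]1(C)[cH]2[c]3(C)[cH]64`

The organic partner is a ketone whose carbonyl C5-O4 stands between a butyl group and a chain ending in a primary amide, with O1 as the amide oxygen; it has no drawn bond to Ru7 and is bound to the metal complex by none of its atoms. The ketone meets a ruthenium hydride complex in this step: `CCCC[C:5](CCC(N)=[O:1])=[O:4].[RuH:7]<-1<-2<-3<-4<-56(<-[NH2:8]CC[N]6S(=O)(c6ccc(C)cc6)=O)<-[c]6(C)[cH]5[c]1(C)[cH]2[c]3(C)[cH]64>>CCCC[C@H:5](CCC(N)=[O:1])[OH:4].[Ru:7]<-1<-2<-3<-4<-56([NH:8]CC[N]6S(c6ccc(C)cc6)(=O)=O)<-[cH]6[c]5([cH]1[c]4([cH]3[c]26C)C)C`. The neural network potential OrbMol v2 provided both geometries and energies. An arrow in the drawing shows a ligand atom that lends electrons to the metal, and neighbouring carbons with arrows are held side-on as one unit. The ligands of Ru7 at the start include mesitylene and a tosylated ethylenediamine. An ethylene bridge joins N8 to the sulfonylated nitrogen, and these atoms close a five-membered ring with Ru7. H7 sits on Ru7, while N8 carries H8a and H8b. In kind, the step is a transfer of two hydrogens, one from ruthenium and one from nitrogen, to a carbonyl group. In the drawing C5-H7 and O4-H8a form while Ru7-H7 and N8-H8a break. The two molecules form a single complex at the start and at the end. In the final form C5 carries the former H7, the hydroxyl O4-H8a, the butyl group and the amide chain, and N8 keeps H8b and its bond to Ru7. Do H7 and H8a travel in one event, or does H7 go ahead and leave an ion pair? How far has each hydrogen gone at the saddle point? Does the amide oxygen O1 reach H8b on N8 along the way? What does the step cost, and where does the final form lie against the start?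

At the transition state the hydride lies nearer to carbon than to the metal but still bridges both, and the proton is on the move. C5-H7 is 1.19 Å at the transition state, and Ru7-H7 stands at 1.95 Å at the saddle. At the saddle point O4-H8a stands at 1.33 Å, and at the transition state N8-H8a comes to 1.19 Å. O4-C5 is 1.35 Å at the transition state, and Ru7-N8 is 2.08 Å in the transition structure. The angle Ru7-H7-C5 measures 139° at the transition state, and the angle N8-H8a-O4 is 165° at the saddle point. The path runs through to the alcohol, and it is less sure that no ion pair, with the hydride alone moved, lies on the way behind a saddle point of its own. H8b···O1 is 2.1 Å at the start, 2.2 Å at the transition state and 2.2 Å at the end. Bond lengths at the start and the end are left out, as too few were checked.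

OrbMol v2 approximates ωB97M-V/def2-TZVPD; a small network taught at this level on like steps corrected its electronic energies. The electronic energies include no zero-point energy, while a hydrogen moves in this step. Barriers count from the starting minimum, as gas-phase electronic energy. The step takes a climb of 17.9 kcal/mol to the saddle point. Just one starting arrangement and conformer of the partners was followed. Counted from the start, the final form is 3.7 kcal/mol higher, and the final form faces a barrier of 14.2 kcal/mol for the way back.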